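On seeing `C[C:5]#[N+:4][CH2-:6].C[C:2]#[C:3]c1ccc(C#N)cc1>>C[C:5]1=[N:4][CH2:6][C:2](C)=[C:3]1c1ccc(C#N)cc1`, the forecaster thought of the methylene end C6 as the place from which electrons would set out.

The step drawn here, read from left to right, is a 1,3-dipolar cycloaddition of a nitrile ylide to an alkyne. Partner A is `[CH2-:6][N+:4]#[C:5]C`, which bears N4, C5 and C6, and partner B is `C[C:2]#[C:3]c1ccc(C#N)cc1`, which bears C2 and C3.

What can be read off the drawing alone? N4 bears the formal positive charge and C6 the formal negative one. C2 and C3 are joined by a triple bond. C3 bears the aryl ring with its cyano group, and C2 bears a methyl group. C5 bears a methyl group as well. The bonds to form are C5-C3 and C6-C2. The product holds a five-membered ring, with a double bond between C2 and C3 and another between C5 and N4.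

What does someone with only this drawing reason toward? The forecaster reasoned that partner A would be the giver of electrons and partner B the taker. It reasoned that the aryl ring on C3 would draw electrons out of the triple bond and would spread the negative charge arriving at C3. The forecaster concluded that C6 should therefore attack C2. On that picture C6-C2 should be the shorter distance at the transition state, and C5-C3 should stay long. The forecaster judged partner A to be very reactive and the ring closure to be strongly exothermic. Both points should give an early transition state, and the forecaster inferred the height of the barrier from them.

Each of these claims needs a number, and the energies need a convention in place beforehand: energies are given in electronic energy at ωB97M-V/def2-TZVP//B3LYP-D3(BJ)/def2-SVP in the gas phase, unless something else is named, and a barrier is counted from the complex of the two partners.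

How high is the step? The calculation arrives at a barrier in electronic energy above the complex of the two partners at ωB97M-V/def2-TZVP//B3LYP-D3(BJ)/def2-SVP in the gas phase that comes to 12.5 kcal/mol. The blind forecast of 11.0 kcal/mol for the barrier in electronic energy above the complex of the two partners at ωB97M-V/def2-TZVP//B3LYP-D3(BJ)/def2-SVP in the gas phase came out 1.5 kcal/mol too low, which counts as a hit.

What does the whole step come to, from one end to the other? It carries a -90.3 kcal/mol reaction energy in electronic energy between the minima at the two ends of the path at ωB97M-V/def2-TZVP//B3LYP-D3(BJ)/def2-SVP in the gas phase. Is there any resting place along the way? The path has a single stage.

The next thing to pin down is the geometry at the saddle point, one new bond at a time. The optimised structure has C5-C3 measuring 2.53 Å at the transition state. The forecast of 2.70 Å for C5-C3 came out 0.17 Å too long.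

The other new bond needs the same check. Here the optimised structure shows C6-C2 measuring 2.42 Å. The forecast of 2.20 Å for C6-C2 came out 0.22 Å too short.

Distances mean little without their end points, so what do they look like once the ring is closed? The finished ring has C5-C3 measuring 1.49 Å at the product end of the path and C6-C2 measuring 1.51 Å.

How much bonding goes with those distances takes a second measure: charges are IAO charges and bond orders are Wiberg bond orders in the IAO basis, at B3LYP-D3(BJ)/def2-SVP. The calculation assigns a C5-C3 bond order of 0.14 at the transition state and a C6-C2 bond order of 0.23. And what of the bonds that were there from the start? Computed values are a C3-C2 bond order of 2.51 and a C6-N4 bond order of 1.40.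

Where, then, does this saddle point stand between the two ends of the path? C5-C3 has made 13% of its change in bond order, and C6-C2 has made 23% of its change in bond order. On average the two forming bonds stand at 18% of their change in bond order, with a synchronicity of 0.75 at the transition state. The blind forecast that the transition state would be early holds: this is an early transition state.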